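`[N-:7]=[N+:2]=[O:5].CC(C)C[CH:6]=[C:8](C)C>>CC(C)C[C@@H:6]1[O:5][N:2]=[N:7][C:8]1(C)C`

`[N-:7]=[N+:2]=[O:5].COC[CH:6]=[C:8](C)C>>COC[C@@H:6]1[O:5][N:2]=[N:7][C:8]1(C)C`

The two reactions shown share their class: either one, taken from left to right as drawn, is a 1,3-dipolar cycloaddition of nitrous oxide to an alkene.

Same in both: the left-hand side holds nitrous oxide, a chain of N7, N2 and O5 with N2 in the centre, N2 formally positive and N7 formally negative, plus an alkene with a double bond between C6 and C8 and two methyl groups on C8. The right-hand side holds one neutral molecule, a five-membered ring running C6, O5, N2, N7, C8 and back to C6. New on the right, in the isobutyl member and the methoxymethyl member alike: O5-C6 forms and N7-C8 forms, and these two bonds close the ring. The C6-C8 double bond drops to a single bond, and O5-N2 drops to a single bond. The formal charges on N2 and N7 are gone. The one change between the members is the group on C6: an isobutyl group in the isobutyl member, a methoxymethyl group in the methoxymethyl member, on each side of the arrow. It sits directly on an atom whose bonds change. Its link to C6 is a methylene carbon in both members. That methylene carbon carries a carbon with two methyl groups in the isobutyl member, and an oxygen with one methyl group in the methoxymethyl member.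

A difference of 1.0 kcal/mol or less is too close to call; above that, the lower reaction energy is the more negative or less positive one; for both members the reaction energy is taken between the separate, relaxed molecules of the two sides, right-hand side less left-hand side; the level B3LYP-D3(BJ)/def2-SVP and the gas phase are common to the four reaction energies; structures are not part of the comparison: reactants and products are those of B3LYP-D3(BJ)/def2-SVP, and so are the harmonic frequencies; the conditions behind a free energy are an ideal gas at 1 atm for each molecule, and 298.15 K; both reactions join two molecules into one; the entropy lost with the free motion of two molecules enters only the free energy, with a plus sign. The isobutyl member's reaction energy in electronic energy amounts to -8.7 kcal/mol, the methoxymethyl member's to -10.6 kcal/mol, so that the methoxymethyl member lies 1.9 kcal/mol lower. The reaction energies in free energy are 6.6 kcal/mol (the isobutyl member) and 4.8 kcal/mol (the methoxymethyl member), so that the methoxymethyl member lies 1.8 kcal/mol lower. Subtracting the isobutyl member's reaction energy from the methoxymethyl member's gives the energy of a formal exchange: the methoxymethyl member's reaction forwards, the isobutyl member's backwards. On going from electronic energy to free energy the reaction energy of the isobutyl member shifts by +15.3 kcal/mol, the one of the methoxymethyl member by +15.4 kcal/mol; the difference between the two changes by 0.1 kcal/mol, from -1.9 kcal/mol to -1.8 kcal/mol. The count for this class covers 242 pairs built from 211 reactions: the median shift of a reaction energy is 14.5 kcal/mol in size, the median change of a difference 0.4 kcal/mol; eight in ten differences change by 0.9 kcal/mol or less; ranking is possible in electronic energy for 177 pairs: in free energy the ranking comes out the same in 162, opposite in none, too close to call in 15; this pair is one of the pairs counted for the class. Looking ahead to the next pair of this class, the difference in electronic energy serves as the estimate in free energy, to within 0.9 kcal/mol eight times out of ten; the lower member stays the lower in 162 of 177 pairs that can be ranked; single reaction energies are shifted at least twice as much, 14.5 kcal/mol against 0.4 kcal/mol in the median; the 0.9 kcal/mol reflects how the differences scatter, not how accurate the harmonic treatment is. In this pair the difference changes by 0.1 kcal/mol, within the rule's 0.9 kcal/mol; the methoxymethyl member stays the lower member, in electronic energy and in free energy.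

How often such an estimate holds was counted on some computed cases of the class; for further cases it may hold less often.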